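`C[C:4](C)=[N+:3]=[N-:1].C/[CH:8]=[CH:6]/C>>C[C:4]1(C)[N:3]=[N:1][C@H:6](C)[C@H:8]1C`

`C[C:4](C)=[N+:3]=[N-:1].C/[CH:8]=[CH:6]/[N+](=O)[O-]>>C[C:4]1(C)[N:3]=[N:1][C@@H:6]([N+](=O)[O-])[C@@H:8]1C`

Read from left to right, both reactions drawn here are of one class: each is a 1,3-dipolar cycloaddition of a diazo compound to an alkene.

What stays the same in the methyl member and the nitro member is the diazo compound, whose carbon C4 carries two methyl groups and is joined to the middle nitrogen N3, with N1 at the terminal position. Also the same is the methyl group on the alkene carbon C8, which is doubly bonded to C6 in each alkene. The alkene of the methyl member is a butene, that of the nitro member a nitropropene. In both reactions two bonds form, C4-C8 and N1-C6, and a ring closes that holds C4, N3, N1, C6 and C8. No bond breaks as drawn. C4-N3 drops to a single bond, and C8-C6 drops to a single bond. The one group that is changed stands on C6, an atom that gains a bond, and next to C8, which gains one too: a methyl group in the methyl member, a nitro group, attached through its nitrogen, in the nitro member. Each product is a ring of five atoms with a double bond between N1 and N3, two methyl groups on C4 and one on C8. On C6 the product of the methyl member bears a methyl group, that of the nitro member the nitro group.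

The kind of energy and the medium stay the same throughout: electronic energy, in the gas phase; two barriers that lie 1.0 kcal/mol or less apart count as too close to call; for either member a barrier is the height above the separated molecules; one set of geometries, from B3LYP-D3(BJ)/def2-SVP, serves both levels.

The methyl member comes to a barrier of 16.9 kcal/mol at M06-2X/def2-TZVP, the nitro member to one of 6.8 kcal/mol; between the two lies a gap of 10.1 kcal/mol, the nitro member being the lower.

At ωB97M-V/def2-TZVP the calculation gives 15.3 kcal/mol for the methyl member and 6.0 kcal/mol for the nitro member: the nitro member has the lower barrier, by 9.3 kcal/mol.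

The change from M06-2X/def2-TZVP to ωB97M-V/def2-TZVP moves the methyl member's barrier by -1.6 kcal/mol and the nitro member's by -0.8 kcal/mol; taken as the nitro member's barrier less the methyl member's, the gap is -10.1 kcal/mol at M06-2X/def2-TZVP and -9.3 kcal/mol at ωB97M-V/def2-TZVP, a move of 0.8 kcal/mol.

Over 131 counted pairs, made of 148 reactions of this class, a barrier's move has a median size of 1.2 kcal/mol, a gap's move one of 0.3 kcal/mol, and eight of ten gaps move by no more than 0.6 kcal/mol; 109 of the pairs have a gap that is called at M06-2X/def2-TZVP: at ωB97M-V/def2-TZVP the order is kept in 108 of these, turned round in none and too close to call in 1; this pair is one of those counted.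

Turning to a further pair of the class, the estimate of the gap at ωB97M-V/def2-TZVP is the gap at M06-2X/def2-TZVP, to within 0.6 kcal/mol in eight cases of ten; the barriers themselves move at least twice as far: 1.2 kcal/mol in the median against 0.3 kcal/mol; the 0.6 kcal/mol comes from the spread of the gaps' moves and says nothing of the error of either level.

This pair's own move of the gap, 0.8 kcal/mol, lies beyond the 0.6 kcal/mol that covers eight cases of ten; the pair's order holds: the nitro member has the lower barrier at M06-2X/def2-TZVP and at ωB97M-V/def2-TZVP.

How often such an estimate holds was counted on some computed cases of the class; for further cases it may hold less often.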